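`C[C:4](/[N:9]=[C:8](/N)[CH:3](C)C)=[CH2:5]`

Two bonds carry this step. C3-C5 forms and C3-C8 breaks, which moves the isopropyl carbon C3 from the amidine carbon C8 to the methylene end C5. The reactant is `C[C:4](/[N:9]=[C:8](/N)[CH:3](C)C)=[CH2:5]` and the product is `C/[C:4](=[N:9]/[C-:8]=[NH2+])[CH2:5][CH:3](C)C`.

What happens to the atoms between the two ends? C5 is joined to C4, C4 to N9, and N9 to C8. As drawn, C4-C5 and N9-C8 drop to single bonds, while C4-N9 and the bond from C8 to the amino nitrogen rise to double bonds. C8 keeps N9 and the amino nitrogen as its neighbours; the drawing gives it a negative formal charge and the amino nitrogen a positive one.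

Where do the geometries come from? The saddle point and the minima on both sides of it were optimised at B3LYP-D3(BJ)/def2-SVP in the gas phase. The three other levels are single points on those geometries.

Which convention do the energies use? In what comes next, barriers are counted from the minimum at the reactant end of the path; unless something else is named they are given in electronic energy, in the gas phase, at B3LYP-D3(BJ)/def2-SVP.

What does leaving out the dispersion term do to the barrier, with the same basis set kept? In the calculation, going from B3LYP-D3(BJ)/def2-SVP to B3LYP/def2-SVP//B3LYP-D3(BJ)/def2-SVP, in electronic energy in the gas phase, raises the barrier, counted from the minimum at the reactant end of the path, by 1.6 kcal/mol.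

What does the first of the two levels with the triple-zeta basis set do? Here going from B3LYP-D3(BJ)/def2-SVP to M06-2X/def2-TZVP//B3LYP-D3(BJ)/def2-SVP, in electronic energy in the gas phase, raises the barrier, counted from the minimum at the reactant end of the path, by 5.4 kcal/mol.

And the second of them? For this level, going from B3LYP-D3(BJ)/def2-SVP to ωB97M-V/def2-TZVP//B3LYP-D3(BJ)/def2-SVP, in electronic energy in the gas phase, raises the barrier, counted from the minimum at the reactant end of the path, by 5.5 kcal/mol.

How high, then, is the barrier itself at each level? Taken in the same order, on the geometries optimised at B3LYP-D3(BJ)/def2-SVP, the saddle point's and those of the minima on both sides, the barrier in electronic energy above the minimum at the reactant end of the path in the gas phase comes to 79.2 kcal/mol at B3LYP-D3(BJ)/def2-SVP, 80.8 kcal/mol at B3LYP/def2-SVP, 84.7 kcal/mol at M06-2X/def2-TZVP and 84.7 kcal/mol at ωB97M-V/def2-TZVP.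

Where does the product minimum lie relative to the reactant minimum? The geometry's own level yields a 24.7 kcal/mol reaction energy in electronic energy between the minima at the two ends of the path at B3LYP-D3(BJ)/def2-SVP in the gas phase. Next stands a 24.4 kcal/mol reaction energy in electronic energy between the minima at the two ends of the path at B3LYP/def2-SVP//B3LYP-D3(BJ)/def2-SVP in the gas phase. The third level has a 27.9 kcal/mol reaction energy in electronic energy between the minima at the two ends of the path at M06-2X/def2-TZVP//B3LYP-D3(BJ)/def2-SVP in the gas phase. The remaining single points come out with a 29.0 kcal/mol reaction energy in electronic energy between the minima at the two ends of the path at ωB97M-V/def2-TZVP//B3LYP-D3(BJ)/def2-SVP in the gas phase.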